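`C[S:5][O:1][C:4]1([C:8]#[C:2]CC#N)CCCC1`

Begin with the ring in which the bonds change, the five reacting atoms S5, O1, C4, C8 and C2 at the saddle point of this step: `C[S:5][O:1][C:4]1([C:8]#[C:2]CC#N)CCCC1>>C[S@@:5](=[O:1])[C:2](CC#N)=[C:8]=[C:4]1CCCC1`. What do you see on the left? S5 carries a methyl group and is bonded to O1, and O1 sits on C4. C4 belongs to a carbocycle of five atoms and also carries the alkyne carbon C8. C8 is triply bonded to C2, and C2 carries a methylene group with the cyano group at its end. What must change to reach the right side? The new bond C2-S5 forms. C4-O1 breaks. C8-C4 rises to a double bond, and O1-S5 rises to a double bond. C2-C8 is drawn triple on the left and double on the right. The step drawn here, read from left to right, is a [2,3]-sigmatropic rearrangement of a propargylic sulfenate to an allenyl sulfoxide.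

You locate the saddle point and the minima on both sides by optimisation at B3LYP-D3(BJ)/def2-SVP in the gas phase. Every other level in this case is a single point on those geometries. Now, what happens to the barrier of this step when you keep the structures and change the level? Which way does each shift go, and by how much? One convention comes ahead of the numbers: unless something else is named, an energy here is an electronic energy at B3LYP-D3(BJ)/def2-SVP in the gas phase and a barrier is counted from the reactant at its lowest located minimum.

Start with the two levels that share a functional family and a basis set: in electronic energy in the gas phase, the change from B3LYP-D3(BJ)/def2-SVP to B3LYP/def2-SVP//B3LYP-D3(BJ)/def2-SVP raises the barrier, counted from the reactant at its lowest located minimum, by 2.5 kcal/mol. Next, keep that basis set and turn to the other functional: in electronic energy in the gas phase, the change from B3LYP-D3(BJ)/def2-SVP to ωB97X-D/def2-SVP//B3LYP-D3(BJ)/def2-SVP raises the barrier, counted from the reactant at its lowest located minimum, by 6.9 kcal/mol. Then keep the other functional and turn to the other basis set: in electronic energy in the gas phase, the change from B3LYP-D3(BJ)/def2-SVP to ωB97X-D/6-311+G(d,p)//B3LYP-D3(BJ)/def2-SVP raises the barrier, counted from the reactant at its lowest located minimum, by 4.8 kcal/mol.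

And the barriers themselves? Take them in the same order of levels. The calculation opens with a barrier of 17.6 kcal/mol above the reactant at its lowest located minimum, in electronic energy at B3LYP-D3(BJ)/def2-SVP in the gas phase. Next comes a barrier of 20.1 kcal/mol above the reactant at its lowest located minimum, in electronic energy at B3LYP/def2-SVP//B3LYP-D3(BJ)/def2-SVP in the gas phase. Then you have a barrier of 24.5 kcal/mol above the reactant at its lowest located minimum, in electronic energy at ωB97X-D/def2-SVP//B3LYP-D3(BJ)/def2-SVP in the gas phase. The last of the four is a barrier of 22.4 kcal/mol above the reactant at its lowest located minimum, in electronic energy at ωB97X-D/6-311+G(d,p)//B3LYP-D3(BJ)/def2-SVP in the gas phase.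

What about the two ends of the step, the sulfenate on the left and the sulfoxide on the right? Use the same order of levels again. The calculation opens with a reaction energy that comes to 3.2 kcal/mol between the reactant and the product, each at its lowest located minimum, in electronic energy at B3LYP-D3(BJ)/def2-SVP in the gas phase. Next comes a reaction energy that comes to 3.4 kcal/mol between the reactant and the product, each at its lowest located minimum, in electronic energy at B3LYP/def2-SVP//B3LYP-D3(BJ)/def2-SVP in the gas phase. Then you have a reaction energy that comes to 5.4 kcal/mol between the reactant and the product, each at its lowest located minimum, in electronic energy at ωB97X-D/def2-SVP//B3LYP-D3(BJ)/def2-SVP in the gas phase. The last of the four is a reaction energy that comes to 1.5 kcal/mol between the reactant and the product, each at its lowest located minimum, in electronic energy at ωB97X-D/6-311+G(d,p)//B3LYP-D3(BJ)/def2-SVP in the gas phase. Outside that comparison, ωB97M-V/def2-TZVP, which benchmarks usually find more accurate, gives this step a reaction energy of -3.9 kcal/mol on the same geometries. In electronic energy the step is therefore downhill, not uphill.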